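The bonds to be made and broken are read off the drawn reaction `C[C:9](=O)[C@@:8]1(C)[CH:7]=[CH:4][C:2](c2ccc(C#N)cc2)=[CH:1]1>>C[C:9](=O)[C@H:1]1[C:8](C)=[CH:7][CH:4]=[C:2]1c1ccc(C#N)cc1`: C9-C1 forms and C9-C8 breaks. C9 is the carbonyl carbon of the acetyl group, and it leaves C8, a ring carbon that also carries a methyl group, for C1, the ring neighbour of C8. The ring has five carbons, C8, C7, C4, C2 and C1, and C2 bears a benzene ring with a cyano group. C1 carries a hydrogen on both sides of the reaction, and C8 keeps its methyl group. The double bonds of the ring have to shift as well. C8-C7 rises to a double bond, and so does C2-C4. C1-C2 drops to a single bond, and so does C4-C7.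

As drawn, from left to right, this step is a [1,5]-sigmatropic shift of an acyl group around a cyclopentadiene ring.

How high is the saddle point between these two structures, and how much energy lies between the two sides? How far do those numbers differ from level to level? The saddle point and the minima on both sides were optimised at B3LYP-D3(BJ)/def2-SVP, and each other level named below is a single point on those geometries. What follows is electronic energy at B3LYP-D3(BJ)/def2-SVP in the gas phase wherever nothing else is named, with each barrier counted from the reactant at its lowest located minimum. For the step as drawn, the calculation gives a barrier of 17.0 kcal/mol in electronic energy above the reactant at its lowest located minimum at B3LYP-D3(BJ)/def2-SVP in the gas phase, alongside a -6.5 kcal/mol reaction energy in electronic energy between the separate, relaxed molecules of the two sides at B3LYP-D3(BJ)/def2-SVP in the gas phase.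

One functional with two basis sets comes next, and its first pairing shows a barrier of 18.1 kcal/mol in electronic energy above the reactant at its lowest located minimum at M06-2X/6-31G(d)//B3LYP-D3(BJ)/def2-SVP in the gas phase and a -5.3 kcal/mol reaction energy in electronic energy between the separate, relaxed molecules of the two sides at M06-2X/6-31G(d)//B3LYP-D3(BJ)/def2-SVP in the gas phase. Going from B3LYP-D3(BJ)/def2-SVP to M06-2X/6-31G(d)//B3LYP-D3(BJ)/def2-SVP, in electronic energy in the gas phase, raises the barrier, counted from the reactant at its lowest located minimum, by 1.1 kcal/mol. Its second pairing brings a barrier of 18.2 kcal/mol in electronic energy above the reactant at its lowest located minimum at M06-2X/6-311+G(d,p)//B3LYP-D3(BJ)/def2-SVP in the gas phase and a -5.0 kcal/mol reaction energy in electronic energy between the separate, relaxed molecules of the two sides at M06-2X/6-311+G(d,p)//B3LYP-D3(BJ)/def2-SVP in the gas phase. Going from B3LYP-D3(BJ)/def2-SVP to M06-2X/6-311+G(d,p)//B3LYP-D3(BJ)/def2-SVP, in electronic energy in the gas phase, raises the barrier, counted from the reactant at its lowest located minimum, by 1.2 kcal/mol.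

Another functional, again with two basis sets, returns a barrier of 19.3 kcal/mol in electronic energy above the reactant at its lowest located minimum at ωB97X-D/def2-SVP//B3LYP-D3(BJ)/def2-SVP in the gas phase and a -5.9 kcal/mol reaction energy in electronic energy between the separate, relaxed molecules of the two sides at ωB97X-D/def2-SVP//B3LYP-D3(BJ)/def2-SVP in the gas phase. Going from B3LYP-D3(BJ)/def2-SVP to ωB97X-D/def2-SVP//B3LYP-D3(BJ)/def2-SVP, in electronic energy in the gas phase, raises the barrier, counted from the reactant at its lowest located minimum, by 2.3 kcal/mol. Its second basis set yields a barrier of 19.6 kcal/mol in electronic energy above the reactant at its lowest located minimum at ωB97X-D/def2-TZVP//B3LYP-D3(BJ)/def2-SVP in the gas phase and a -5.7 kcal/mol reaction energy in electronic energy between the separate, relaxed molecules of the two sides at ωB97X-D/def2-TZVP//B3LYP-D3(BJ)/def2-SVP in the gas phase. Going from B3LYP-D3(BJ)/def2-SVP to ωB97X-D/def2-TZVP//B3LYP-D3(BJ)/def2-SVP, in electronic energy in the gas phase, raises the barrier, counted from the reactant at its lowest located minimum, by 2.6 kcal/mol.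

For the same saddle point, one remaining level delivers a barrier of 15.7 kcal/mol in electronic energy above the reactant at its lowest located minimum at PBE0-D3(BJ)/def2-TZVP//B3LYP-D3(BJ)/def2-SVP in the gas phase and a -6.3 kcal/mol reaction energy in electronic energy between the separate, relaxed molecules of the two sides at PBE0-D3(BJ)/def2-TZVP//B3LYP-D3(BJ)/def2-SVP in the gas phase. Going from B3LYP-D3(BJ)/def2-SVP to PBE0-D3(BJ)/def2-TZVP//B3LYP-D3(BJ)/def2-SVP, in electronic energy in the gas phase, lowers the barrier, counted from the reactant at its lowest located minimum, by 1.3 kcal/mol.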